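`C/[N+:7]([O-:1])=[CH:4]/C1CC1.C1[CH:9]=[CH:6]1`

A ring of five atoms, O1, N7, C4, C9 and C6, holds every bond change at the transition state of the step `C/[N+:7]([O-:1])=[CH:4]/C1CC1.C1[CH:9]=[CH:6]1>>C[N:7]1[O:1][C@H:6]2C[C@H:9]2[C@H:4]1C1CC1`. One partner is a nitrone. N7 bears a formal positive charge and a methyl group, O1 bears a formal negative charge, and N7 is double-bonded to C4, which carries one hydrogen and a cyclopropyl group. Three of the atoms named above therefore come from this partner, as the chain O1, N7, C4. The other partner is cyclopropene, a three-membered carbon ring with one double bond and one methylene group. That double bond is C9-C6, and each of its carbons carries one hydrogen. The drawing of this partner has no feature that tells the two alkene carbons apart; the label C6 goes to the carbon that ends up bonded to O1.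

The ends of the chain, C4 and O1, meet the two carbons of the double bond. C4-C9 forms and O1-C6 forms. C4-N7 drops to a single bond, and C9-C6 drops to a single bond. N7-O1 is drawn single in the nitrone and single in the product. The product as drawn carries no formal charge: it is an isoxazolidine fused along C9-C6 to a carbocycle that keeps its methylene group. C6 ends with bonds to O1, C9, the methylene carbon and one hydrogen, and C9 with bonds to C4, C6, the methylene carbon and one hydrogen. The cyclopropyl group on C4 and the methyl group on N7 pass through the step as drawn. The calculated transition state has the exo shape. The drawings settle which atoms join, but they carry no energy and give no sequence for the two new bonds. The height of the saddle point is a question for the calculation.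

Each number in a solvent rests on single points at the gas-phase geometries, in electronic energy at B3LYP-D3(BJ)/def2-SVP, and is set against the gas phase; the barrier is counted from the complex of the two partners; up to 0.5 kcal/mol counts as about the same. For this exo saddle point the calculation gives a barrier of 10.7 kcal/mol in the gas phase. For acetonitrile, the conductor-like model raises the barrier by 1.5 kcal/mol; SMD raises it by 1.4 kcal/mol. For toluene, the conductor-like model raises the barrier by 0.8 kcal/mol; SMD raises it by 1.2 kcal/mol. Of the two solvents in the conductor-like model, acetonitrile gives the higher barrier, by 0.7 kcal/mol. Charges are IAO charges. The labelled atoms are O1, N7 and C4 of the nitrone and the alkene carbons C9 and C6 of cyclopropene, and at them C4-C9 and O1-C6 form while C4-N7 and C9-C6 drop to single bonds. At the transition state the labelled atoms bear 0.18 e less charge, signs aside, than at the reactant end of the path. In every 100 steps computed alike whose labelled atoms bear over 0.10 e less charge, signs aside, at the transition state, acetonitrile in the conductor-like model lowers the barrier in 31, raises it in 33 and leaves it about the same in 36: this step belongs to the 33 with the higher barrier; in SMD acetonitrile raises this step's barrier.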